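Start with two dienes, the methyl member `C=C/C=C/C` and the nitro member `C=C/C=C/[N+](=O)[O-]`. Both meet the aldehyde `O=CCc1ccc(F)cc1`. With labels on the reacting atoms, the two reactions read `C/[CH:4]=[CH:5]/[CH:6]=[CH2:8].Fc1ccc(C[CH:9]=[O:2])cc1>>C[C@@H:4]1[CH:5]=[CH:6][CH2:8][O:2][C@H:9]1Cc1ccc(F)cc1` and `O=[N+]([O-])/[CH:4]=[CH:5]/[CH:6]=[CH2:8].Fc1ccc(C[CH:9]=[O:2])cc1>>O=[N+]([O-])[C@H:4]1[CH:5]=[CH:6][CH2:8][O:2][C@@H:9]1Cc1ccc(F)cc1`.

Go through the drawings atom by atom. The diene chain runs C4, C5, C6, C8, and the aldehyde brings in C9 and O2. Two bonds form, C4-C9 and C8-O2. C4 and C8 are the two ends of the chain, so the new bonds close a ring across those ends, with C5 and C6 between them. C9-O2 drops to a single bond. C4-C5 and C6-C8 drop to single bonds as well, and C5-C6 rises to a double bond. No bond breaks outright. As drawn, the product ring holds five carbons and one oxygen, and O2 ends up bonded to C8 and to C9. At the transition state the reacting atoms form a ring of six atoms in all five members.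

The other three members are the chloro diene `[CH2:8]=[CH:6]/[CH:5]=[CH:4]/Cl`, the bromo diene `[CH2:8]=[CH:6]/[CH:5]=[CH:4]/Br` and the hydrogen member `[CH2:4]=[CH:5][CH:6]=[CH2:8]`. The aldehyde partner is identical throughout, and C8 carries two hydrogens in all five. What varies is the group on C4, and C4 is itself a reacting atom: it is the carbon that takes up the new bond to C9. In the product the group stands on a ring carbon next to C9, and C9 carries the side chain with the fluorinated benzene ring.

Sorting by the atom attached to C4 gives four kinds. Chloro and bromo put a halogen there. Methyl puts a carbon there. Nitro puts a positively charged nitrogen there, with two oxygens on it. The hydrogen member leaves C4 as a plain methylene end.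

Open questions for these notes: how high is the climb for each member, and which other quantity changes from member to member along with it? I want to take those quantities one at a time.

Convention for everything below: unless something else is named, barriers are counted from the separated molecules and given in electronic energy, in the gas phase, at ωB97M-V/def2-TZVP//B3LYP-D3(BJ)/def2-SVP. The members are compared by their exo transition states, and the endo ones are left out. Back to the two dienes I began with. In the calculation, the lowest barrier in electronic energy above the separated molecules at ωB97M-V/def2-TZVP//B3LYP-D3(BJ)/def2-SVP in the gas phase in the series is 20.9 kcal/mol, for the nitro member. Against that, the highest barrier in electronic energy above the separated molecules at ωB97M-V/def2-TZVP//B3LYP-D3(BJ)/def2-SVP in the gas phase in the series is 26.2 kcal/mol, for the methyl member. Between them lies a range of 5.3 kcal/mol between the lowest and the highest value of the barrier in electronic energy above the separated molecules at ωB97M-V/def2-TZVP//B3LYP-D3(BJ)/def2-SVP in the gas phase in the series. For the two halogen members, the calculation has it that the barrier in electronic energy above the separated molecules at ωB97M-V/def2-TZVP//B3LYP-D3(BJ)/def2-SVP in the gas phase for the chloro member, 24.0 kcal/mol, and that for the bromo member, 23.7 kcal/mol, are about the same. The diene with hydrogen on C4 comes out with a barrier of 25.0 kcal/mol in electronic energy above the separated molecules at ωB97M-V/def2-TZVP//B3LYP-D3(BJ)/def2-SVP in the gas phase for the hydrogen member.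

The reaction energy is the obvious thing to look at next, since each member ends in its own ring product. From the optimised structures, in rising order of the reaction energy in electronic energy between the separate, relaxed molecules of the two sides at ωB97M-V/def2-TZVP//B3LYP-D3(BJ)/def2-SVP in the gas phase: the bromo member, -31.2 kcal/mol, and the chloro member, -30.2 kcal/mol, about the same; the nitro member, -29.0 kcal/mol, and the hydrogen member, -28.2 kcal/mol, about the same; the methyl member, -26.9 kcal/mol. Does the reaction energy go along with the barrier here?

Among the five members, in five of the seven pairs that differ in both, the lower barrier in electronic energy above the separated molecules at ωB97M-V/def2-TZVP//B3LYP-D3(BJ)/def2-SVP in the gas phase goes with the lower reaction energy between the separate, relaxed molecules of the two sides, in the other two with the higher: the two do not go one way together; in one further pair the barrier differs though the reaction energy does not.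

Next comes the transition state itself. Bond orders are Wiberg bond orders in the IAO basis and charges are IAO charges, at B3LYP-D3(BJ)/def2-SVP. How far have the new bonds come by that point, and how evenly? For the two dienes I started with, the two forming bonds have made 43% of their change in bond order on average at the transition state of the methyl member, and the two forming bonds have made 42% of their change in bond order on average at the transition state of the nitro member. Across the series, the transition state is central in all five members. On evenness, the calculation puts a synchronicity of 0.97 at the transition state of the nitro member, a synchronicity of 0.92 at the transition state of the methyl member and a synchronicity of 0.93 at the transition state of the chloro member. Alongside them stand a synchronicity of 0.93 at the transition state of the bromo member and a synchronicity of 0.87 at the transition state of the hydrogen member. The nitro member has a fact of its own here: C8-O2 and C4-C9 are about equally far along at the transition state of the nitro member.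

Now the charge on C4, the atom that bears the group. The computed structures show C4 with a charge of -0.14 e at the transition state of the nitro member and C4 with a charge of -0.14 e at the transition state of the methyl member. Beside them come C4 with a charge of -0.16 e at the transition state of the chloro member, C4 with a charge of -0.22 e at the transition state of the bromo member and C4 with a charge of -0.30 e at the transition state of the hydrogen member. Does the charge on C4 go along with the barrier here?

Among the five members, in three of the five pairs that differ in both, the lower barrier in electronic energy above the separated molecules at ωB97M-V/def2-TZVP//B3LYP-D3(BJ)/def2-SVP in the gas phase goes with the less negative charge on C4 at the transition state, in the other two with the more negative: the two do not go one way together; in three further pairs the barrier differs though that charge does not.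

That leaves the two distances between the atoms that are joining up, one new bond at a time. In the computed geometries, in rising order of the length of C4-C9 at the transition state: the hydrogen member, 2.05 Å; the chloro member, 2.09 Å, and the methyl member, 2.09 Å, and the bromo member, 2.10 Å, about the same; the nitro member, 2.16 Å. At the other end of the diene, in rising order of the length of C8-O2 at the transition state: the nitro member, 1.93 Å; the bromo member, 1.99 Å, and the chloro member, 1.99 Å, and the methyl member, 1.99 Å, about the same; the hydrogen member, 2.04 Å. Does the C8-O2 distance at the transition state go along with the barrier?

Among the five members, in five of the six pairs that differ in both, the lower barrier in electronic energy above the separated molecules at ωB97M-V/def2-TZVP//B3LYP-D3(BJ)/def2-SVP in the gas phase goes with the shorter C8-O2 distance at the transition state, in the other one with the longer; in two further pairs the barrier differs though that distance does not.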